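Here is the step on the board: `COc1ccccc1[C@H:9]1[O:6][C:8](=O)[C:4]1(C)C>>COc1ccccc1[CH:9]=[C:4](C)C.O=[C:8]=[O:6]`. What sits on the atoms that react? C9 carries one hydrogen and an aryl ring, a benzene ring with a methoxy group on the carbon next to the point of attachment. Its neighbour C4 carries two methyl groups and no hydrogen at all. C8 is a carbonyl carbon, bonded to C4 and to O6, and its carbonyl oxygen is not part of the ring. O6 links C8 to C9. What kind of ring is that? Walk round it and you count four members, three carbons and one oxygen, with the carbonyl carbon next to the ring oxygen: you are looking at a cyclic ester, a beta-lactone.

Now read the right-hand side. You get two molecules, the alkene `COc1ccccc1[CH:9]=[C:4](C)C` and carbon dioxide, `O=[C:8]=[O:6]`. In the alkene, C9 keeps its hydrogen and its aryl ring, and C4 keeps both methyl groups. The carbon dioxide holds C8, O6 and the old carbonyl oxygen. Which bonds must change to get there? You can read that off the ring, bond by bond. Two bonds break: C4-C8 and C9-O6. They are opposite edges of the ring, sharing no atom. The other two ring bonds remain: C4-C9 rises to a double bond, and O6-C8 rises to a double bond. No bond forms between atoms that were apart in the reactant, so all four changes lie on the ring itself. The methyl groups, the aryl ring and the methoxy group are carried along as they stand. And how high is the barrier to all this?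

Energies are electronic, at B3LYP-D3(BJ)/def2-SVP; the barrier is counted from the minimum at the reactant end of the path; each number in a solvent rests on single points at the gas-phase geometries and is set against the gas phase; 0.5 kcal/mol or less counts as about the same. This step carries, in the calculation, a barrier of 37.2 kcal/mol in the gas phase. Keep the drawn ring in view: O6, C8, C4 and C9 are the atoms it is made of. With the conductor-like model, acetonitrile lowers the barrier by 6.6 kcal/mol; toluene lowers it by 3.4 kcal/mol. C9 and C4 bear the same groups at both ends of the step. With SMD, acetonitrile lowers the barrier by 5.6 kcal/mol; toluene lowers it by 2.7 kcal/mol. Between the conductor-like model and SMD the barrier differs most for acetonitrile: by 1.0 kcal/mol, SMD's being the higher. Charges are IAO charges. The labelled atoms are the four ring atoms as drawn, C9, O6, C8 and C4, and at them C4-C8 and C9-O6 break, C4-C9 rises to a double bond and O6-C8 rises to a double bond. Signs aside, the labelled atoms bear 0.22 e more charge at the transition state than at the reactant end of the path. In every 100 steps computed alike whose labelled atoms bear over 0.10 e more charge, signs aside, at the transition state, acetonitrile in the conductor-like model lowers the barrier in 62, raises it in 17 and leaves it about the same in 21: this step belongs to the 62 with the lower barrier; in SMD acetonitrile lowers this step's barrier.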